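`COC[C:4](COC)=[C:5]=O.[CH:3]#[CH:7]>>COC[C:4]1(COC)[C:5](=O)[CH:3]=[CH:7]1`

`N#CC[C:4](CC#N)=[C:5]=O.[CH:3]#[CH:7]>>N#CC[C:4]1(CC#N)[C:5](=O)[CH:3]=[CH:7]1`

Each of the two reactions drawn here, read from left to right, is a [2+2] cycloaddition of a ketene with an alkyne to a cyclobutenone.

Same in both reactions: the partner is the unsubstituted alkyne, C3 and C7 each carrying one hydrogen, and it meets a ketene whose C4-C5 double bond runs into the oxygen on C5. Two bonds form in each case, C4-C7 and C5-C3. No bond breaks outright. C4-C5 drops to a single bond, and C3-C7, drawn triple in the alkyne, is drawn double in the product. So C4, C5, C3 and C7 close a four-membered ring, with the oxygen on C5 as a ketone.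

The one change is the group on C4. The methoxymethyl member has two methoxymethyl groups there, each a methylene joined to C4 and carrying an ether oxygen with a methyl on it. The cyanomethyl member has two cyanomethyl groups there, each a methylene joined to C4 and carrying a cyano group. In both, the methylene sits directly on a reacting atom, one that takes on a new bond, and next to C5. The methoxymethyl member gives a cyclobutenone with both its groups on C4; the cyanomethyl member gives the same ring with its two groups on C4.

One set of geometries, from B3LYP-D3(BJ)/def2-SVP, serves both levels; for either member a barrier is the height above the separated molecules; gaps of 1.0 kcal/mol or less are left uncalled; the kind of energy and the medium stay the same throughout: electronic energy, in the gas phase.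

At B3LYP-D3(BJ)/def2-SVP, the methoxymethyl member has a barrier of 27.9 kcal/mol and the cyanomethyl member one of 20.5 kcal/mol: the cyanomethyl member has the lower one, by 7.4 kcal/mol.

For the methoxymethyl member the barrier at B3LYP-D3(BJ)/def2-TZVP is 31.7 kcal/mol, for the cyanomethyl member it is 23.2 kcal/mol: the two lie 8.5 kcal/mol apart, and the cyanomethyl member has the lower barrier.

The methoxymethyl member's barrier moves by +3.8 kcal/mol from B3LYP-D3(BJ)/def2-SVP to B3LYP-D3(BJ)/def2-TZVP, the cyanomethyl member's by +2.7 kcal/mol; the gap between the two, counted as the cyanomethyl member's barrier less the methoxymethyl member's, changes from -7.4 kcal/mol to -8.5 kcal/mol, by 1.1 kcal/mol.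

Among 60 counted pairs that 53 reactions of the class form, the median size of a barrier's move is 2.9 kcal/mol, that of a gap's move 0.8 kcal/mol; 1.3 kcal/mol or less holds for eight of ten gaps; counted over the 50 pairs whose gap is called at B3LYP-D3(BJ)/def2-SVP: the same order at B3LYP-D3(BJ)/def2-TZVP in 46, the other order in none, too close to call in 4; this pair is one of those counted.

Where a further pair of the class comes in, the gap at B3LYP-D3(BJ)/def2-SVP carries over to B3LYP-D3(BJ)/def2-TZVP as it is, within 1.3 kcal/mol in eight cases of ten; a single barrier is another matter: its median move, 2.9 kcal/mol, is at least twice the gap's, 0.8 kcal/mol; these numbers leave aside how near either level comes to the truth.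

Worked on this pair: a move of 1.1 kcal/mol, within the 1.3 kcal/mol that eight of ten keep; the cyanomethyl member has the lower barrier at B3LYP-D3(BJ)/def2-SVP and at B3LYP-D3(BJ)/def2-TZVP alike: the order holds.

How often such an estimate holds was counted on some computed cases of the class; for further cases it may hold less often.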